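Look at what sits on the reacting atoms in this step as drawn: `O=[C:9]=[CH2:8].C[Si](C)(C)C=[C:4]=[O:5]>>C[Si](C)(C)/C=[C:4]1/[CH2:8][C:9](=O)[O:5]1`. As drawn, from left to right, this step is a [2+2] cycloaddition of two ketenes to a 4-alkylidene beta-lactone (the diketene type). What do you see on the parent ketene? Nothing but hydrogen at one end: C8 is a methylene end with two hydrogens, and C9, the central carbon, carries only its doubly bonded oxygen. And on the second molecule? Its central carbon is C4, doubly bonded to O5 on one side and, on the other, to a carbon that bears one hydrogen and a trimethylsilyl group. So the silicon stands on the carbon next to C4, and that carbon carries no label. The silicon and its three methyl groups take part in no bond change: the carbon-silicon bonds stand the same on both sides of the arrow.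

Which bonds have to change? Read the labels across the arrow. Two bonds form: C8-C4, which joins the methylene end of the parent ketene to the central carbon of the silyl ketene, and C9-O5, which joins the central carbon of the parent ketene to the oxygen of the silyl ketene. C8-C9 drops to a single bond, and C4-O5 drops to a single bond.

What is new in the product? A four-membered ring of C4, C8, C9 and O5, with two atoms from each ketene. C9 now has a carbonyl oxygen outside the ring, C8 is a ring methylene, and C4 is doubly bonded to the ring's outside neighbour, the carbon with the trimethylsilyl group.

Both barriers are electronic energies in the gas phase, counted from the separated molecules, on geometries from B3LYP-D3(BJ)/def2-SVP. At M06-2X/def2-TZVP this step's barrier is 28.4 kcal/mol, at ωB97M-V/def2-TZVP 27.0 kcal/mol: a move by -1.4 kcal/mol. The class's own record, 266 steps computed alike: a median move of -0.9 kcal/mol, eight of ten from -1.8 kcal/mol to -0.3 kcal/mol: this step lies inside that span. A next step of this class computed alike: its barrier at M06-2X/def2-TZVP plus the class's median, give or take 0.9 kcal/mol, is what to expect at ωB97M-V/def2-TZVP: it held in eight of ten or more of these steps. For this step too the sum came within the allowance: 27.5 kcal/mol, 0.5 kcal/mol from its barrier at ωB97M-V/def2-TZVP.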